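A: Start with what is drawn. The reactant `C[N:6](C)[C:5]1(C)[O:7][CH:1]1O` is a three-membered ring of C1, C5 and O7. C1 carries a hydroxyl group and a hydrogen. C5 carries a methyl group and the dimethylamino nitrogen N6.

B: And the product?

A: It is `C[N:6](C)[CH:1](O)[C:5](C)=[O:7]`. C1-N6 forms. C1-O7 breaks. N6-C5 breaks. C5-O7 rises to a double bond. The amino group moves from one ring carbon to its neighbour, and the ring oxygen ends as a ketone oxygen. The reacting atoms C1, C5, N6 and O7 make a ring of four atoms at the transition state.

B: What would one expect for the sequence, with the structures alone in hand?

A: The forecaster reasoned that the ring bond to oxygen has to loosen before nitrogen can reach across. It reasoned that nitrogen is tied to the neighbouring carbon and could bridge only once the ring opens. So the oxygen bond was expected to go ahead of the new nitrogen bond.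

B: And the shape of the path?

A: The forecaster thought that three staggered bond changes should give two phases. An opening and bridging phase would set the barrier, and a quick collapse to the carbonyl would come next. The transition state was pictured as an opened ring with a nitrogen bridge, so the forecaster judged it to be central. The forecaster argued that the gas phase would leave the charge separation without support, and that the substituents should ease the opening. Its value for the climb was guessed from these two arguments.

B: Then conventions, so that we can walk the path.

A: On the bonds, the charges are IAO charges and the bond orders are of Wiberg's kind, in the IAO basis. On the energies, energies are given in electronic energy at B3LYP-D3(BJ)/def2-SVP in the gas phase, unless something else is named, and a barrier is counted from the minimum at the reactant end of the path.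

B: Where do the three bonds stand when the ring oxygen is letting go of C1?

A: The calculation finds that at 24% of the stretch of the path in which the bonds change the electronic energy at B3LYP-D3(BJ)/def2-SVP in the gas phase is 33.6 kcal/mol above the minimum at the reactant end of the path, with C1-N6 at 2.33 Å (bond order 0.11), C1-O7 at 2.04 Å (0.48), N6-C5 at 1.47 Å (0.90).

B: On the sequence, then?

A: The blind forecast that C1-O7 would change before C1-N6 along the path holds: along the path C1-O7 changes before C1-N6. For the old nitrogen bond, along the path C1-O7 changes before N6-C5.

B: Where does the top of the path lie?

A: According to the calculation, the transition state comes at 42% of the stretch of the path in which the bonds change. On its position: the blind forecast that the transition state would be central holds: judged by how far the bond changes have come, the transition state is central.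

B: How high is it?

A: The calculation gives a barrier of 37.9 kcal/mol in electronic energy above the minimum at the reactant end of the path at B3LYP-D3(BJ)/def2-SVP in the gas phase. With the second functional on the same geometry it gives a barrier of 43.0 kcal/mol in electronic energy above the minimum at the reactant end of the path at ωB97M-V/def2-TZVP//B3LYP-D3(BJ)/def2-SVP in the gas phase.

B: And against the estimate?

A: On the height: the blind forecast of 29.0 kcal/mol for the barrier in electronic energy above the minimum at the reactant end of the path at B3LYP-D3(BJ)/def2-SVP in the gas phase came out 8.9 kcal/mol too low.

B: Does the descent show a separate phase?

A: On the shape: the blind forecast that the path would run in two stages does not hold: the path has a single stage.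

B: What is there to look at in the molecule at the product end?

A: Look at nitrogen on its new carbon and at the two bonds that were given up. The calculation finds that at 100% of the stretch of the path in which the bonds change the electronic energy at B3LYP-D3(BJ)/def2-SVP in the gas phase is -10.4 kcal/mol above the minimum at the reactant end of the path, with C1-N6 at 1.47 Å (bond order 0.94), C1-O7 at 2.37 Å (0.06), N6-C5 at 2.25 Å (0.12).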